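`c1n[nH:4][cH:6][cH:8]1`

Student: What does an amino group on C6 do to the barrier of this hydrogen shift in pyrazole?

Tutor: Start with the drawings. The hydrogen member is `c1n[nH:4][cH:6][cH:8]1` and the amino member is `N[c:6]1[cH:8]cn[nH:4]1`. In both, H8 sits on the ring carbon C8, and the neighbouring ring carbon C6 is bonded to N4, the ring nitrogen that carries a hydrogen. C8-H8 breaks and C6-H8 forms, and the three atoms H8, C8 and C6 make up a ring of three at the transition state. The products, `C1=[C+:8][CH2:6][NH:4][N-]1` and `N[C@@H:6]1[C+:8]=C[N-][NH:4]1`, are drawn with a formal positive charge on C8 and a formal negative charge on the nitrogen that bears no hydrogen. The one group that is changed stands directly on C6, the atom that receives H8.

From the structures alone, the forecaster reasoned that positive character would build up on the two carbons while the hydrogen bridges them. It reasoned that the lone pair of an amino nitrogen on the receiving carbon should stabilise such a charge strongly. The forecaster thought that N4 could help little in the unsubstituted ring. It expected the amino group to stabilise the starting ring as well, but it judged that this effect would be the weaker one. The amino member should then cross the easier barrier by a clear margin.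

Now the energies: the level is ωB97M-V/def2-TZVP//B3LYP-D3(BJ)/def2-SVP in the gas phase and the energies are given in electronic energy, unless something else is named; a barrier is counted from the minimum at the reactant end of the path. On the two barriers, the forecast that the amino member would have the lower barrier does not hold: the barrier for the hydrogen member, 80.1 kcal/mol, and that for the amino member, 80.8 kcal/mol, are about the same. Set side by side, the barrier of the amino member and that of the hydrogen member lie 0.7 kcal/mol apart, which counts as about the same. On the size of the gap, the forecast of 4.0 kcal/mol for the gap by which the amino member would lie below the other came out 4.7 kcal/mol too large.

Next, the transition states; bond orders are Wiberg bond orders in the IAO basis and charges are IAO charges, at B3LYP-D3(BJ)/def2-SVP. The amino group stands on C6. The bond to this atom comes up for inspection: the share of its change in bond order that C6-H8 has made at the transition state of the hydrogen member, 71%, is smaller than that at the transition state of the amino member, 82%. For the bond that H8 gives up, the share of its change in bond order that C8-H8 has made at the transition state of the hydrogen member, 75%, is smaller than that at the transition state of the amino member, 85%. Within each member, at the transition state of the hydrogen member, C8-H8 and C6-H8 are about equally far along, and at the transition state of the amino member, C8-H8 and C6-H8 are about equally far along. As for the place on the path, the transition state is late in both members.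

The forecaster's argument turned on charge, and here the calculation speaks atom by atom. At the substituted carbon, the charge on C6 at the transition state of the hydrogen member, -0.15 e, is more negative than that at the transition state of the amino member, 0.08 e. At the carbon that H8 leaves, the charge on C8 at the transition state of the hydrogen member, -0.32 e, and that at the transition state of the amino member, -0.32 e, are about the same. On the migrating hydrogen itself, the charge on H8 at the transition state of the hydrogen member, 0.24 e, is more positive than that at the transition state of the amino member, 0.21 e.

Finally, where the step ends: the reaction energy in electronic energy between the minima at the two ends of the path at ωB97M-V/def2-TZVP//B3LYP-D3(BJ)/def2-SVP in the gas phase for the hydrogen member, 76.4 kcal/mol, is lower than that for the amino member, 79.4 kcal/mol.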